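`CN(C)[C:5]([O:1][CH2:4][C:8](Br)=[CH2:9])=[S:2]`

With S2-C9 to be made and O1-C4 to be broken, what happens at each reacting atom in `CN(C)[C:5]([O:1][CH2:4][C:8](Br)=[CH2:9])=[S:2]>>CN(C)[C:5](=[O:1])[S:2][CH2:9][C:8](Br)=[CH2:4]`?

As drawn, from left to right, this step is a concerted [3,3] rearrangement of an O-allylic thiono compound to the S-allylic thiolo compound.

The reactant holds these atoms in one open chain: S2, C5, O1, C4, C8 and C9. C5 bears a dimethylamino group through its nitrogen, a double bond to S2 and a single bond to O1. O1 is bonded to the methylene carbon C4, and C4 is bonded to C8. C8 bears a bromine atom and a double bond to C9, a terminal methylene carbon. S2 and C9 stand at the two ends of the chain, unbonded in the reactant.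

S2-C9 forms, and S2 now joins C5 to C9, which is a methylene carbon in the product. O1-C4 breaks, which leaves O1 bonded to C5 alone; C5-O1 rises to a double bond and S2-C5 drops to a single bond. C8-C9 drops to a single bond and C4-C8 rises to a double bond, which makes C4 the terminal methylene carbon on the bromine-bearing C8.

In this class one molecule passes through the saddle point; its barriers here are measured from the reactant at its lowest located minimum, at B3LYP-D3(BJ)/def2-SVP, on that level's own geometries and harmonic frequencies, the gas ideal at 1 atm, 298.15 K. Zero-point energy, thermal enthalpy and entropy all change on the way up; the first two changes, and minus the temperature times the third, make the electronic barrier a free energy of activation. This step has an electronic barrier of 26.5 kcal/mol; in free energy it stands at 25.7 kcal/mol: a correction of -0.8 kcal/mol. Over 236 counted steps of the class: a median correction of -0.9 kcal/mol, -1.6 kcal/mol to -0.1 kcal/mol for four in five; this step's correction lies inside that range. On a further step of the class take 0.9 kcal/mol off the electronic barrier and keep a margin of 0.8 kcal/mol: that held in at least four of five counted steps. Checked on this step itself: 25.6 kcal/mol from the rule, 25.7 kcal/mol from the calculation, a distance of 0.1 kcal/mol, inside the margin.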